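`C[CH:6]=[N+:4]=[N-:3].CCOC(=O)[C:8]#[CH:9]`

What is the barrier of this step, and on what does the quoted number depend? C6 carries a methyl group and a hydrogen and is bonded to N4, and N3 stands at the end of the diazo unit. The alkyne has a hydrogen on C9 and the ethyl ester group on C8. The reaction as drawn is `C[CH:6]=[N+:4]=[N-:3].CCOC(=O)[C:8]#[CH:9]>>CCOC(=O)[C:8]1=[CH:9][C@@H:6](C)[N:4]=[N:3]1`. The step drawn here, read from left to right, is a 1,3-dipolar cycloaddition of a diazo compound to an alkyne. The bonds C6-C9 and N3-C8 form, C8-C9 drops to a double bond, and C6-N4 drops to a single bond. The product holds a five-membered ring.

The forecaster reasoned that the methyl group on C6 and the ester group on C8 would narrow the frontier gap. It thought that the narrow gap would keep the barrier down, and it argued that bending the triple bond and the diazo group would push the barrier back up. The forecaster reasoned that the reaction would release energy because the diazo group would start high in energy and the product would keep a double bond conjugated to the ester group.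

The setting, unless another is named: electronic energy, ωB97M-V/def2-TZVP//B3LYP-D3(BJ)/def2-SVP, the gas phase, with a barrier measured from the separated molecules. For the bare saddle point, the calculation gives a barrier that comes to 8.3 kcal/mol in electronic energy above the separated molecules at ωB97M-V/def2-TZVP//B3LYP-D3(BJ)/def2-SVP in the gas phase. On the height of this climb, the blind forecast of 14.0 kcal/mol for the barrier in electronic energy above the separated molecules at ωB97M-V/def2-TZVP//B3LYP-D3(BJ)/def2-SVP in the gas phase came out 5.7 kcal/mol too high.

The next kind of energy yields a barrier that comes to 9.5 kcal/mol in electronic energy with zero-point energy above the separated molecules at ωB97M-V/def2-TZVP//B3LYP-D3(BJ)/def2-SVP in the gas phase. The enthalpy of activation is the heat content of the transition state minus that of the starting molecules, with vibrational energy and the pressure-volume term included. Enthalpy brings a barrier that comes to 8.9 kcal/mol in enthalpy above the separated molecules at ωB97M-V/def2-TZVP//B3LYP-D3(BJ)/def2-SVP in the gas phase. Free energy then brings a barrier that comes to 21.6 kcal/mol in free energy (harmonic, 1 atm) above the separated molecules at ωB97M-V/def2-TZVP//B3LYP-D3(BJ)/def2-SVP in the gas phase. A different treatment of the low modes yields a barrier that comes to 22.4 kcal/mol in free energy (low modes after Grimme, 1 atm) above the separated molecules at ωB97M-V/def2-TZVP//B3LYP-D3(BJ)/def2-SVP in the gas phase. A change of standard state brings two further values, a barrier that comes to 19.7 kcal/mol in free energy (harmonic, 1 M) above the separated molecules at ωB97M-V/def2-TZVP//B3LYP-D3(BJ)/def2-SVP in the gas phase and a barrier that comes to 20.5 kcal/mol in free energy (low modes after Grimme, 1 M) above the separated molecules at ωB97M-V/def2-TZVP//B3LYP-D3(BJ)/def2-SVP in the gas phase.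

The count can also start at the complex that the two partners form. That zero carries a barrier that comes to 12.9 kcal/mol in electronic energy above the complex of the two partners at ωB97M-V/def2-TZVP//B3LYP-D3(BJ)/def2-SVP in the gas phase. Beside it stands a barrier that comes to 15.2 kcal/mol in free energy (harmonic, 1 atm) above the complex of the two partners at ωB97M-V/def2-TZVP//B3LYP-D3(BJ)/def2-SVP in the gas phase.

Now to where the step leads. The path has a reaction energy that comes to -58.0 kcal/mol in electronic energy between the minima at the two ends of the path at ωB97M-V/def2-TZVP//B3LYP-D3(BJ)/def2-SVP in the gas phase. The two sides have a reaction energy that comes to -62.6 kcal/mol in electronic energy between the separate, relaxed molecules of the two sides at ωB97M-V/def2-TZVP//B3LYP-D3(BJ)/def2-SVP in the gas phase. The same path has a reaction energy that comes to -52.6 kcal/mol in electronic energy between the minima at the two ends of the path at B3LYP-D3(BJ)/def2-SVP in the gas phase. The blind forecast of -45.0 kcal/mol for the reaction energy in electronic energy between the separate, relaxed molecules of the two sides at ωB97M-V/def2-TZVP//B3LYP-D3(BJ)/def2-SVP in the gas phase came out 17.6 kcal/mol too high.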